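I start with the drawing: `CC[C:1]([CH2:9]C)([O-:6])[C:7](C(F)F)=[O:2]>>CC[C:1](=[O:6])[C@@:7](C(F)F)([CH2:9]C)[O-:2]`. C1 carries the oxide oxygen O6 and two ethyl groups, and it is joined to C7. C9 is the methylene end of one of those ethyl groups. C7 is a carbonyl carbon, with O2 doubly bonded to it, and it also carries a difluoromethyl group. On the right of the arrow, C1 is a ketone carbon with O6, and it keeps one ethyl group. C7 now holds C9, the oxide oxygen O2 and the difluoromethyl group. The drawn negative charge has moved from O6 to O2.

As drawn, from left to right, this step is an alpha-ketol rearrangement of an alkoxide, a carbon group passing from the carbinol carbon to the carbonyl carbon.

I list the changes. C9-C7 forms. C1-C9 breaks. O6-C1 rises to a double bond. C7-O2 drops to a single bond. Now my questions. Does C9 let go of C1 ahead of binding to C7, or is it the reverse? Where between the two ends does the saddle point lie? How high is it?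

I take the geometry next. In the reactant I have C1-C9 measuring 1.56 Å at the reactant end of the path. The optimised saddle point has lengths of 2.21 Å for C9-C7 and 2.07 Å for C1-C9 at the transition state. At the other end I have C9-C7 measuring 1.56 Å at the product end of the path.

Now the bond orders. Bond orders are Wiberg bond orders in the IAO basis and charges are IAO charges, at B3LYP-D3(BJ)/ma-def2-SVP (with p functions on hydrogen). For the two bonds to C9 I take C9-C7 with a bond order of 0.27 at the transition state and C1-C9 with a bond order of 0.42. C9-C7 has covered 28% of the way to its product bond order, and C1-C9 has covered 56% of the way to its product bond order. Which bond is in front? C1-C9 is further along than C9-C7 at the transition state. And along the whole path? Along the path C1-C9 changes before C9-C7. How even is the change? The two forming and breaking bonds have made 42% of their change in bond order on average at the transition state, with a synchronicity of 0.67 at the transition state.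

What about the oxygens? I find O6-C1 with a bond order of 1.38 at the transition state and C7-O2 with a bond order of 1.54.

Then the carbon in transit. Does it pick up charge on the way? For C9 I compare a charge of -0.25 e on C9 at the reactant end of the path with a charge of -0.31 e on C9 at the transition state. For the receiving carbon I compare a charge of 0.33 e on C7 at the reactant end of the path with a charge of 0.28 e on C7 at the transition state.

Now the position on the path. The saddle point is central, and the path runs in one stage.

Next, the height of the saddle point. Unless something else is named, barriers are counted from the minimum at the reactant end of the path and given in electronic energy, in a conductor-like polarizable continuum model of water, at ωB97M-V/def2-TZVP//B3LYP-D3(BJ)/ma-def2-SVP (with p functions on hydrogen); the geometries were optimised in that medium too. For this step the calculation gives a barrier of 17.7 kcal/mol above the minimum at the reactant end of the path, in electronic energy at ωB97M-V/def2-TZVP//B3LYP-D3(BJ)/ma-def2-SVP (with p functions on hydrogen) in a conductor-like polarizable continuum model of water.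

My last question is where the step ends. It closes with a reaction energy of -9.1 kcal/mol between the minima at the two ends of the path, in electronic energy at ωB97M-V/def2-TZVP//B3LYP-D3(BJ)/ma-def2-SVP (with p functions on hydrogen) in a conductor-like polarizable continuum model of water.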